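`C[N+:8](=[CH2:9])[N-:2]C(=O)C(F)(F)F.Cl[C:3]#[CH:6]`

C9-C6 and N2-C3 are the two bonds you have to make in `C[N+:8](=[CH2:9])[N-:2]C(=O)C(F)(F)F.Cl[C:3]#[CH:6]>>C[N:8]1[CH2:9][CH:6]=[C:3](Cl)[N:2]1C(=O)C(F)(F)F`. The step drawn here, read from left to right, is a 1,3-dipolar cycloaddition of an azomethine imine to an alkyne. And what has to be broken? No bond is lost outright: C9-N8 drops to a single bond, and C6-C3, a triple bond on the left, stands as a double bond on the right. What are the two molecules you start from? In one, N8 carries a formal positive charge, a methyl group and the double bond to the methylene carbon C9; its neighbour N2 carries a formal negative charge and a trifluoroacetyl group. The other is chloroacetylene, with chlorine on C3 and hydrogen on C6. Which end meets which? The methylene carbon C9 bonds to C6, the carbon with the hydrogen, and N2 bonds to C3, the carbon with the chlorine. And what do you have on the right-hand side? You have one molecule with no formal charges and a five-membered ring that holds two neighbouring nitrogen atoms. The energies are electronic, in the gas phase; the two levels differ in how the energy is computed, not in the structures: the geometries are those of B3LYP-D3(BJ)/def2-SVP; each reaction energy is taken between the separate, relaxed molecules of the two sides. For this step the calculation gives a reaction energy of -62.4 kcal/mol at B3LYP-D3(BJ)/def2-SVP and of -61.0 kcal/mol at ωB97M-V/def2-TZVP: the reaction energy shifts by +1.4 kcal/mol. Over 137 counted steps of this class, the median shift is +1.7 kcal/mol, with eight of ten between +0.7 kcal/mol and +2.8 kcal/mol; this step is among those counted and lies inside that span. With a further step of this class in hand, the class's rule gives that step's reaction energy at ωB97M-V/def2-TZVP as the one at B3LYP-D3(BJ)/def2-SVP plus 1.7 kcal/mol, allowing 1.1 kcal/mol (how far that span reaches from its median); the margin is on the shift between the two levels alone, not on how accurate either level is. For this step the rule yields -62.4 kcal/mol plus 1.7 kcal/mol, that is -60.7 kcal/mol; the calculation at ωB97M-V/def2-TZVP has -61.0 kcal/mol; the two values lie 0.3 kcal/mol apart, inside the margin.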